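Student: When these two small molecules join, what happens to the hydrogen on the amidine carbon, and how high is the climb?

Let us begin with the drawn structures. To name the molecules, partner A is `[CH-:6]=[N+:4]=[O:3]`, which bears O3, N4 and C6, and partner B is `[H]/N=[CH:5]\N`, which bears C5 and H5. In partner A the three heavy atoms form a chain: C6 at one end carries a hydrogen and a formal negative charge, N4 in the middle carries a formal positive charge, and O3 closes the chain. In partner B the carbon C5 is bonded to an imine nitrogen, to an amino nitrogen and to H5. The product is `[H]/N=[C:5](N)/[CH:6]=[N:4]\[OH:3]`. Comparing the two sides shows what has to happen: C5-C6 forms, O3-H5 forms, and C5-H5 breaks. The hydrogen thus travels from the carbon of one molecule to the oxygen end of the other, while the carbon end of that chain attaches itself where the hydrogen used to sit.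

What would one expect without any calculation? The forecaster pictured C6 as a carbene-like carbon inserting into the bond between C5 and H5. It reasoned that the two nitrogen neighbours of C5 should make H5 a good migrating group, and that C6 would act as a strong electrophile, so the climb was expected to be easier than for an unactivated alkane hydrogen. The forecaster pictured the hydrogen lying between its old and new partner at the saddle point, still closer to carbon, with the contact to oxygen expected to be only a weak forming interaction. Judged by change in bond order, the forecaster thought that the breaking bond to carbon would be further along than the forming bond to oxygen.

Now the geometry. The optimised saddle point has lengths of 1.83 Å for C5-C6 and 1.58 Å for O3-H5 and 1.21 Å for C5-H5 at the transition state. For the old bond of the hydrogen, the forecast of 1.22 Å for C5-H5 is 0.01 Å longer than the calculated value and counts as a hit. The forecast of 1.50 Å for O3-H5 is 0.08 Å shorter than the calculated value and counts as a hit. How do the two bonds to H5 move relative to each other? In the calculation, along the path O3-H5 and C5-H5 change together. A word on definitions is needed here: by bond order is meant the Wiberg bond order in the IAO basis, by charge the IAO charge, at B3LYP-D3(BJ)/def2-SVP. On the question of progress, the blind forecast that C5-H5 would be further along than O3-H5 at the transition state stays open: the calculation does not settle it.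

That leaves the height. As a convention, the level is ωB97M-V/def2-TZVP//B3LYP-D3(BJ)/def2-SVP in the gas phase and the energies are given in electronic energy, unless something else is named; a barrier is counted from the separated molecules. The climb comes out as a 39.9 kcal/mol barrier in electronic energy above the separated molecules at ωB97M-V/def2-TZVP//B3LYP-D3(BJ)/def2-SVP in the gas phase. Regarding this energy, the blind forecast of 9.0 kcal/mol for the barrier in electronic energy above the separated molecules at ωB97M-V/def2-TZVP//B3LYP-D3(BJ)/def2-SVP in the gas phase lies 30.9 kcal/mol under the calculated value.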